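What does a first look at `c1c(cncc1)[C:6](=O)/[CH:7]=[CH:1]/c1n(C)c(CCCC)nc1Cl.C(C[S-:4])O>>C(C)CCc1nc(Cl)c([C@H:1](/[CH:7]=[C:6](\[O-])c2cnccc2)[S:4]CCO)n1C` bring to mind? The forecaster pictured a soft sulfur anion attacking C1, with the charge moving through C7 and C6 onto the carbonyl oxygen. As drawn, the step is a conjugate addition of a thiolate to an unsaturated carbonyl compound. The forecaster saw the drawings, the bonds that change, the method and the questions, and no number.

What should the two partners form in the gas phase? The forecaster assumed a bound pair of ion and molecule, with the thiolate in contact with polarized carbon-hydrogen bonds and the ring nitrogen region. It expected this pre-stabilization to cost some barrier, since the charge would have to leave the sulfur and the favourable contacts would be partly lost.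

How good an acceptor should the substrate be? The forecaster judged it fairly good. It thought that the electron-poor pyridyl ketone would help and, mistakenly, that the pyridine ring would spread the developing charge (resonance puts that charge on C7 and the oxygen, not in the ring). The forecaster argued that the imidazole on C1 would work against this as a pi donor, because its conjugation would be lost on addition. It reasoned that the chlorine would offset that donation slightly through its inductive pull.

How high, then, should the barrier be? The forecaster reasoned that polarizable sulfur would give a small intrinsic barrier in the gas phase. It concluded that these effects would fix one value for the barrier above the bound pair.

How long should the forming bond be at the transition state? The forecaster expected C1-S4 there to stay well longer than a finished sulfur-carbon single bond. It judged that anionic attack by sulfur on a conjugated carbon would give a typical length for that bond.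

How high is the barrier in the calculation? Energies are gas-phase electronic energy, counted from the two partners' complex. The energies and coordinates stem from a neural network potential named OrbMol v2. The potential stands in for ωB97M-V/def2-TZVPD. A small network trained on related steps at the potential's target DFT level corrected both geometries and energies. The computation gives a barrier that comes to 1.3 kcal/mol. The blind forecast of 7.0 kcal/mol for the barrier proved 5.7 kcal/mol too high. The start is one located arrangement of the partners, in one conformer, which need not be the lowest.

What separates the two sides of the step in energy? This step has an energy of reaction of -2.5 kcal/mol from start to end of the path.

What do the bonds look like at the saddle point? GFN2-xTB gave the Wiberg bond orders and the charges. As drawn, C1-S4 forms, C1-C7 falls to a single bond, C7-C6 rises to a double bond and the carbonyl bond from C6 to oxygen falls to a single bond. The transition state has a bond order of 0.32 for C1-S4 in the transition structure, beside a bond order of 1.47 for C1-C7 and a bond order of 1.21 for C7-C6.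

And the length of C1-S4? The product has C1-S4 at 1.93 Å at the end of the path. The optimised saddle point has C1-S4 measuring 2.51 Å in the transition structure, and the guess of 2.40 Å for C1-S4 ended up 0.11 Å too short. Not drawn is a hydrogen bond at all three points, from a hydroxyl hydrogen to S4. In one direction, forward or back, the barrier is near the method's error. The saddle point lies below the separated partners.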